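The forecaster could see the drawn step and the list of bonds that change: `[C@@H]12[C@H]3N1[C@@H:2]([CH2:3]2)[C@H:8]3[OH:7]>>[H][H].[C@@H]12[C@H]([CH:8]=[O:7])N1[CH:2]=[CH:3]2`. It could see no energy, no length and no bond order.

What do the structures say by themselves? On the left, O7 holds H7 and stands on C8. C8 is joined to C2, C2 is joined to C3, and C3 holds H3. Read along those labels, the reacting atoms form a ring of six: O7, H7, H3, C3, C2 and C8. On the right stand dihydrogen and a bicyclic aldehyde. One bond forms, H7-H3. Three bonds break: C3-H3, O7-H7 and C8-C2. C3-C2 rises to a double bond, and O7-C8 rises to a double bond. C8 keeps its other ring neighbour and becomes the aldehyde carbon, and C2 keeps its nitrogen.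

How costly should such a step be? The forecaster argued that it should be expensive because O7-H7 and C3-H3 must break in return for only H7-H3 and a carbonyl pi bond, a mistaken tally, since a C3-C2 pi bond forms as well. It reasoned that cleaving C8-C2 should open the caged frame and ease that cost. It expected only partial relief because fused small rings remain in the product. The forecaster concluded that the cage would lower the barrier somewhat from the value for an open alcohol.

What should the saddle point look like? The forecaster expected C8-C2 to be stretched but uncleaved there. It expected the two hydrogens to stand close already. It judged that the transition state would lie near the middle of the path.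

How high is the barrier in the calculation? The level is ωB97M-V/def2-TZVP//B3LYP-D3(BJ)/def2-SVP in the gas phase and the energies are given in electronic energy, unless something else is named; a barrier is counted from the minimum at the reactant end of the path. Across the three methods, the barrier in electronic energy above the minimum at the reactant end of the path in the gas phase, always with the saddle point and the minima on both sides as optimised at B3LYP-D3(BJ)/def2-SVP, comes to 78.6 kcal/mol at B3LYP-D3(BJ)/def2-SVP, 88.8 kcal/mol at M06-2X/def2-TZVP and 88.5 kcal/mol at ωB97M-V/def2-TZVP. The blind forecast of 58.0 kcal/mol for the barrier in electronic energy above the minimum at the reactant end of the path at ωB97M-V/def2-TZVP//B3LYP-D3(BJ)/def2-SVP in the gas phase was 30.5 kcal/mol too low. Across the whole step, the calculation has a 45.2 kcal/mol reaction energy in electronic energy between the minima at the two ends of the path at ωB97M-V/def2-TZVP//B3LYP-D3(BJ)/def2-SVP in the gas phase.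

How close have the two hydrogens come? The new bond ends as H7-H3 at 0.76 Å at the product end of the path, and the optimised saddle point has H7-H3 at 0.91 Å at the transition state. The forecast of 1.00 Å for H7-H3 was 0.09 Å too long, which counts as a hit.

What of the carbon skeleton? The carbon-carbon bond that breaks goes from C8-C2 at 1.55 Å at the reactant end of the path to C8-C2 at 2.15 Å at the transition state. The forecast of 2.15 Å for C8-C2 was exactly right, which counts as a hit.

And the bonds that each hydrogen leaves? The one on C3 goes from C3-H3 at 1.10 Å at the reactant end of the path to C3-H3 at 1.61 Å at the transition state. The one on O7 goes from O7-H7 at 0.97 Å at the reactant end of the path to O7-H7 at 1.40 Å at the transition state.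

What happens to the charges on the two hydrogens? The charges are IAO charges and the bond orders are of Wiberg's kind, in the IAO basis, at B3LYP-D3(BJ)/def2-SVP. The two atoms start with 0.11 e on H3 at the reactant end of the path and 0.34 e on H7. At the saddle point they carry -0.05 e on H3 at the transition state and 0.15 e on H7.

How far has each bond come? Among the bonds that break, the saddle point shows a C3-H3 bond order of 0.32, an O7-H7 bond order of 0.30 and a C8-C2 bond order of 0.37. The bonds being built show an H7-H3 bond order of 0.55, a C3-C2 bond order of 1.43 and an O7-C8 bond order of 1.54. C3-H3 has made 67% of its change in bond order, and O7-H7 has made 66% of its change in bond order. At the transition state, C3-H3 and O7-H7 are about equally far along, and along the path C3-H3 and O7-H7 change together. C8-C2 has made 62% of its change in bond order at the transition state, and H7-H3 has made 56% of its change in bond order. On average the four forming and breaking bonds stand at 62% of their change in bond order. The blind forecast that the transition state would be central does not hold: the transition state is late.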